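Look at the left side of this drawing and you find an ethyl group and a cyclobutyl group on one ring carbon: `CC[C@:3]1(C2CCC2)[CH2:1][C:5](=O)[O:7]1>>CC[C:3](C1CCC1)=[CH2:1].O=[C:5]=[O:7]`. The step drawn here, read from left to right, is a loss of carbon dioxide from a beta-lactone ([2+2] cycloreversion to an alkene). What is the molecule on the left? It is the beta-lactone `CC[C@:3]1(C2CCC2)[CH2:1][C:5](=O)[O:7]1`, and its ring has four atoms. Read it atom by atom. C3 carries the ethyl and cyclobutyl groups, is bonded to C1 and O7, and bears the stereo mark of the drawing. C1 is a methylene carbon lying between C3 and C5. C5 is the carbonyl carbon, bonded to O7 in the ring and to an oxygen outside it. And what stands on the right? You have two separate molecules: the alkene `[CH2:1]=[C:3](CC)C1CCC1` and carbon dioxide `O=[C:5]=[O:7]`. C1 and C3 are the alkene carbons, with C1 as the terminal methylene carbon, and C3 has no stereo mark there. In carbon dioxide, C5 is the central carbon, flanked by O7 and the former carbonyl oxygen. Which bonds are gone? C1-C5 breaks and C3-O7 breaks, and these two share no atom. What is new on the product side? C1-C3 rises to a double bond, and O7-C5 rises to a double bond. All energies are electronic energies in the gas phase; by reaction energy is meant the difference between the separate, relaxed molecules of the two sides; one set of geometries, optimised at B3LYP-D3(BJ)/def2-SVP, serves both levels. At M06-2X/def2-TZVP this step's reaction energy is -5.3 kcal/mol; at ωB97M-V/def2-TZVP it is -3.6 kcal/mol, a shift of +1.7 kcal/mol. Within the class, over 172 counted steps, the median shift is +1.9 kcal/mol, with eight of ten between +1.2 kcal/mol and +2.3 kcal/mol; among those counted, this step lies inside that span. For a further step in this class, the class's rule gives its reaction energy at ωB97M-V/def2-TZVP as the one at M06-2X/def2-TZVP plus 1.9 kcal/mol, allowing 0.7 kcal/mol (how far the span above reaches from its median); the margin tells how well the one level can stand in for the other in this class, not how accurate either is. For this step the rule yields -5.3 kcal/mol plus 1.9 kcal/mol, that is -3.4 kcal/mol, against -3.6 kcal/mol at ωB97M-V/def2-TZVP; the difference, 0.2 kcal/mol, is inside the margin.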